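The question: for the step `C[n:6]1[n:4][n:1][c:3](-c2ccc(-c3cccc(Cl)c3)cc2)[n:8]1>>C[N-:6][N+:8]#[C:3]c1ccc(-c2cccc(Cl)c2)cc1.[N:4]#[N:1]`, how high is the barrier, how long are the two breaking bonds at the transition state, and what is the character of that transition state?

On seeing the structures, the forecaster reasoned that the ring's stabilisation would have to be surrendered before the dinitrogen triple bond and the delocalisation of the nitrile imine could pay it back. The forecaster concluded that the barrier would be set by that surrender.

The drawing shows a five-membered ring of C3, N1, N4, N6 and N8, with the methyl group on N6 and the biaryl group on C3. Two ring bonds break, C3-N1 and N6-N4. N4 and N1 leave as dinitrogen, and N6, N8 and C3 remain in `C[N-:6][N+:8]#[C:3]c1ccc(-c2cccc(Cl)c2)cc1`, where N6 bears a formal negative charge and N8 a formal positive one.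

As drawn, from left to right, this step is a loss of dinitrogen from a 2,5-disubstituted tetrazole to a nitrile imine.

The forecaster thought that the biaryl group would help modestly by conjugating with the developing carbon-nitrogen multiple bond. It judged that the chlorine on the far ring would have a negligible effect. The step should stay uphill until the dinitrogen is nearly free, so the transition state was expected to be late. Both breaking bonds should be stretched beyond their lengths in the ring. The forecaster expected C3-N1 to be the more extended of the two, since the carbon end should gain its triple bond only once the nitrogen had departed. N6-N4 was expected to be a little shorter.

Now the calculation, and energy comes first. For all that follows, the level is PBE0-D3(BJ)/def2-TZVP//B3LYP-D3(BJ)/def2-SVP in the gas phase and the energies are given in free energy (low modes after Grimme, 1 M), unless something else is named; a barrier is counted from the minimum at the reactant end of the path. The balance of the whole step is a 22.7 kcal/mol reaction energy in free energy (low modes after Grimme, 1 M) between the minima at the two ends of the path at PBE0-D3(BJ)/def2-TZVP//B3LYP-D3(BJ)/def2-SVP in the gas phase. The climb to the saddle point is a barrier in free energy (low modes after Grimme, 1 M) above the minimum at the reactant end of the path at PBE0-D3(BJ)/def2-TZVP//B3LYP-D3(BJ)/def2-SVP in the gas phase that comes to 45.9 kcal/mol. The blind forecast of 40.0 kcal/mol for the barrier in free energy (low modes after Grimme, 1 M) above the minimum at the reactant end of the path at PBE0-D3(BJ)/def2-TZVP//B3LYP-D3(BJ)/def2-SVP in the gas phase lies 5.9 kcal/mol under the calculated value.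

Next comes the geometry. The carbon-nitrogen bond that breaks appears in the optimised structures as C3-N1 measuring 1.36 Å at the reactant end of the path and C3-N1 measuring 1.83 Å at the transition state. On this distance, the forecast of 2.05 Å for C3-N1 is 0.22 Å longer than the calculated value. The nitrogen-nitrogen bond that breaks appears as N6-N4 measuring 1.33 Å at the reactant end of the path and N6-N4 measuring 2.16 Å at the transition state. The forecast of 1.90 Å for N6-N4 is 0.26 Å shorter than the calculated value.

The path runs in one stage, and the saddle point has a single imaginary frequency of 407i cm-1. In that mode, C3-N1 makes up 80% of the stretching of the two breaking bonds in the imaginary mode, and N6-N4 makes up 20% of the stretching of the two breaking bonds in the imaginary mode.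

To describe the electronic changes, the charges are IAO charges and the bond orders are of Wiberg's kind, in the IAO basis, at B3LYP-D3(BJ)/def2-SVP. The breaking bonds show C3-N1 with a bond order of 0.50 at the transition state and N6-N4 with a bond order of 0.33. Two further ring bonds belong in the account, with the calculation showing C3-N8 with a bond order of 1.85 and N4-N1 with a bond order of 2.53. The methyl-bearing nitrogen has 0.15 e on N6 at the reactant end of the path and -0.17 e on N6 at the transition state.

How far have the breaking bonds come? C3-N1 has covered 63% of the way to its product bond order, and N6-N4 has covered 75% of the way to its product bond order. The two breaking bonds have made 69% of their change in bond order on average. As for the character of the saddle point, the blind forecast that the transition state would be late holds: the transition state is late. For steps of this kind the more reliable ωB97M-V/def2-TZVP puts the reaction energy about 5 kcal/mol lower than PBE0-D3(BJ)/def2-TZVP does, which would make it about +18 kcal/mol in free energy for this step.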